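`[CoH:3]<-1(<-[CH:1](=[CH2:4]1)Cc1nc(oc1-c1ccsc1)-c1ccc(cc1)F)(<-[C-]#[O+])(<-[C-]#[O+])<-[P:5](c1ccccc1)(c1ccccc1)c1ccccc1`

The organic partner is an oxazole ring that carries a fluorophenyl group, a thienyl group and an allyl arm, and it sits on cobalt through the alkene end of that arm, where C1 and C4 together form a side-on hold on Co3. You asked what becomes of H3 in this step, and the answer lies at that alkene, while the aromatic rings ride along. Here is the step: `[CoH:3]<-1(<-[CH:1](=[CH2:4]1)Cc1nc(oc1-c1ccsc1)-c1ccc(cc1)F)(<-[C-]#[O+])(<-[C-]#[O+])<-[P:5](c1ccccc1)(c1ccccc1)c1ccccc1>>[Co:3](<-[C-]#[O+])(<-[C-]#[O+])([C@@H:1](Cc1nc(oc1-c1ccsc1)-c1ccc(F)cc1)[CH3:4])<-[P:5](c1ccccc1)(c1ccccc1)c1ccccc1`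

In kind, the step is an insertion of an alkene into a cobalt-hydrogen bond that gives the branched alkyl. In the drawn end structure, C1 sits on the metal and keeps the oxazole arm, while C4 has become a terminal methyl group. Turn now to the metal. At the start Co3 carries triphenylphosphine and two carbon monoxide ligands, and H3 sits on that same atom as a hydride. Which atoms move? C4-H3 forms, and Co3-H3 and Co3-C4 pass into an agostic contact. The origin of the structures and energies is OrbMol v2, which is a neural network potential; OrbMol v2 imitates ωB97M-V/def2-TZVPD, and a small network taught at that level on like steps corrected geometries and energies alike.

What does the drawing leave open? Does the metal let go of H3 and C4 entirely? It is not drawn, but at the end H3 and C4 are still held by Co3, an agostic contact. How does the alkene lie against the cobalt-hydrogen bond? At the start the alkene lies across the line from Co3 to H3, and at the transition state it is still partly turned. Where does the phosphorus stand relative to the moving hydrogen? On Co3, P5 starts beside H3, and at the end it still stands beside H3. Which spin state was taken? All three points were computed with paired spins, as a singlet.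

Let us follow the shape, beginning with the carbon framework. C1-C4 moves from 1.40 Å through 1.42 Å at the transition state to 1.50 Å. Next comes the moving hydrogen on the metal. At the saddle point Co3-H3 stands at 1.48 Å; it is 1.47 Å in the reactant form and 1.76 Å in the product form. Stay on the cobalt and look at the terminal carbon. Co3-C4 is 2.04 Å in the reactant form, 2.06 Å at the transition state and 2.21 Å in the product form. Then watch that carbon take up the hydrogen. C4-H3 passes from 1.63 Å in the transition structure to 1.16 Å in the product form. The carbon that remains as the alkyl attachment tells its own part. Co3-C1 is 2.03 Å at the transition state and 1.95 Å in the product form. The angles complete the picture. At the saddle point the angle C1-Co3-H3 comes to 82°, and the angle Co3-H3-C4 is 83° in the transition structure.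

Energies come last. The scale is gas-phase electronic energy, from the starting minimum. The step asks for a climb of 13.2 kcal/mol to the saddle point. The path was followed from one initial conformer. The step ends 2.0 kcal/mol above its start, which leaves 11.2 kcal/mol for the reverse step. A caution belongs here: electronic energies contain no zero-point energy, and a hydrogen moves in this step. Just this one step of the cycle was computed. Forms with the ligands rearranged were not computed, and no other reactive group of the molecule was tested.

The drawing fixed which carbon ends on cobalt, and the calculation did not choose it.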